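Start with what the drawings show. The diene in both reactions is `[CH:2]1=[CH:8]C2([CH:9]=[CH:7]1)CC2`, a five-membered ring with two double bonds and a cyclopropane joined at its saturated carbon. The alkene partner is `[CH2:1]=[CH:3][N+](=O)[O-]` in the nitro member and `[CH2:1]=[CH:3]C=O` in the formyl member. The one group that differs sits on C3, and the nitrogen of the nitro group and the formyl carbon are each bonded directly to that atom. C3 is itself a reacting atom: C9-C3 forms, and C8-C1 forms at the methylene end of the alkene. The ring double bonds C8-C2 and C7-C9 drop to single bonds, C2-C7 rises to a double bond, and C1-C3 drops to a single bond. In both members the reacting atoms form a ring of six atoms at the transition state, with an endo approach.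

From the structures one would expect the nitro group to pull electron density out of the alkene more strongly than the formyl group. The forecaster reasoned that this would lower the accepting orbital of the alkene further and narrow its gap to the donating orbital of the diene. It expected the cyclopropane to affect both barriers equally, mistakenly taking it to be remote from the forming bonds when its spiro carbon is bonded directly to C8 and C9. The forecaster concluded that the nitro member would have the lower barrier and that it could put a figure on the gap.

What follows is electronic energy at ωB97M-V/def2-TZVP on geometries from B3LYP-D3(BJ)/def2-SVP in the gas phase wherever nothing else is named, with each barrier counted from the separated molecules. The blind forecast that the nitro member would have the lower barrier holds: the barrier in electronic energy above the separated molecules at ωB97M-V/def2-TZVP//B3LYP-D3(BJ)/def2-SVP in the gas phase for the nitro member, 11.1 kcal/mol, is lower than that for the formyl member, 13.7 kcal/mol. On the size of the gap, the blind forecast of 2.5 kcal/mol for the gap by which the nitro member would lie below the other, both barriers taken in electronic energy above the separated molecules at ωB97M-V/def2-TZVP//B3LYP-D3(BJ)/def2-SVP in the gas phase, came out 0.1 kcal/mol too small, which counts as a hit. With the nitro group on C3, the barrier in electronic energy above the separated molecules at ωB97M-V/def2-TZVP//B3LYP-D3(BJ)/def2-SVP in the gas phase of the nitro member lies 2.6 kcal/mol below that of the formyl member.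

Now the transition states. The group stands on C3, and C9-C3 is the bond to ask about. Side by side, C9-C3 at the transition state of the nitro member, 2.41 Å, is shorter than that bond at the transition state of the formyl member, 2.63 Å. At the methylene end, C8-C1 at the transition state of the nitro member, 2.04 Å, is longer than that bond at the transition state of the formyl member, 1.98 Å. The bond orders are of Wiberg's kind, in the IAO basis, at B3LYP-D3(BJ)/def2-SVP. Bond by bond, at the transition state of the nitro member, C9-C3 is less advanced than C8-C1, and at the transition state of the formyl member, C9-C3 is less advanced than C8-C1. For the overall progress of the new bonds, the mean share of their change in bond order that the two forming bonds have made at the transition state of the formyl member, 36%, and that at the transition state of the nitro member, 38%, are about the same. The transition state is early in both members. As for how evenly the two bonds change, the synchronicity at the transition state of the formyl member, 0.57, is smaller than that at the transition state of the nitro member, 0.72. Where the step ends, the reaction energy in electronic energy between the separate, relaxed molecules of the two sides at ωB97M-V/def2-TZVP//B3LYP-D3(BJ)/def2-SVP in the gas phase for the formyl member, -25.6 kcal/mol, is higher than that for the nitro member, -31.3 kcal/mol. For a second reading of the barriers, the barrier in electronic energy above the separated molecules at B3LYP-D3(BJ)/def2-SVP in the gas phase for the nitro member, 5.3 kcal/mol, is lower than that for the formyl member, 7.6 kcal/mol.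

And the C8-C1 distance at the transition state, does it go along with the barrier here?

In this pair the lower barrier in electronic energy above the separated molecules at ωB97M-V/def2-TZVP//B3LYP-D3(BJ)/def2-SVP in the gas phase goes with the longer C8-C1 distance at the transition state.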